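The problem as it is set: the enamine `C/C=C/N` and the imidic acid `[H]/N=C(/C)O` combine to a single product in one step, `C/[CH:8]=[CH:5]/N.[H]/N=[C:7](/C)[OH:3]>>[H]/N=[C:7](/C)[C@@H:8](C)[C@H:5](N)[OH:3]`. How high is the barrier, and which of the two new bonds, C7-C8 or O3-C5, is further along at the transition state? The convention for the answer: unless something else is named, an energy here is an electronic energy at B3LYP-D3/TZVP in the gas phase, and a barrier is counted from the separate reactants, each as the data set optimised it on its own. The energies are the RGD1 data set's own, at B3LYP-D3/TZVP; the set assigned the saddle point to this reaction with a trained classifier and reports no path followed from it at a DFT level; bond orders and charges are ours, at B3LYP-D3(BJ)/def2-SVP on the data set's geometries.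

The solution begins with the drawn structures. In the reactants, C7 carries the imine nitrogen, a methyl group and the hydroxyl oxygen O3. C8 and C5 are the two carbons of the double bond in the other reactant; C8 bears a methyl group and C5 bears the amino group. In the product, C7 is attached to C8, and O3 sits on C5 beside the amino group. So C7-C8 forms, O3-C5 forms and C7-O3 breaks, while C5-C8 drops to a single bond. The four atoms C7, C8, C5 and O3 make up a ring of four at the transition state. The hydroxyl group changes carbons as a whole, and its hydrogen stays on O3.

What would one say about the height of the barrier from the structures alone? The forecaster reasoned that a four-membered ring between two neutral molecules should be costly. It reasoned further that the substituents should polarise the step and bring the cost down. The forecaster pictured C8 as the attacking carbon and C7 as the carbon that is attacked. The amino group was expected to support positive character on C5, and the imine nitrogen was expected to help O3 leave C7. On these arguments the forecaster expected an uneven transition state, with a carbon-carbon contact still long and the old carbon-oxygen bond clearly stretched.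

For the climb, the calculation gives a 52.5 kcal/mol barrier in electronic energy at B3LYP-D3/TZVP in the gas phase (above the separate reactants, each as the data set optimised it on its own). On the height: the blind forecast of 40.0 kcal/mol for the barrier in electronic energy at B3LYP-D3/TZVP in the gas phase (above the separate reactants, each as the data set optimised it on its own) came out 12.5 kcal/mol too low. The balance between the two sides comes out as a reaction energy of -10.4 kcal/mol in electronic energy at B3LYP-D3/TZVP in the gas phase (between the molecules of the two sides, each as the data set optimised it on its own). For the way back, the calculation gives a reverse barrier of 62.9 kcal/mol in electronic energy at B3LYP-D3/TZVP in the gas phase (above the product as the data set optimised it on its own).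

Next comes the geometry of the four-membered ring. The calculated saddle point shows lengths of 1.65 Å for C7-C8 and 2.18 Å for O3-C5 and 1.66 Å for C7-O3 at the transition state. On the new carbon-carbon distance: the forecast of 2.10 Å for C7-C8 came out 0.45 Å too long. On the old carbon-oxygen distance: the forecast of 1.92 Å for C7-O3 came out 0.26 Å too long.

How far has each bond come? A word on the measures used: the bond orders are of Wiberg's kind, in the IAO basis and the charges are IAO charges, at B3LYP-D3(BJ)/def2-SVP on the data set's geometries. For the two new bonds, the bond order of C7-C8 at the transition state, 0.78, is larger than that of O3-C5, 0.21. As shares of the whole change, C7-C8 has made 80% of its change in bond order at the transition state, and O3-C5 has made 21% of its change in bond order. For the bond that breaks, C7-O3 has made 44% of its change in bond order. The former double bond appears as C5-C8 with a bond order of 1.10. That answers the second question: at the transition state, C7-C8 is further along than O3-C5.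

Where does the charge sit in this ring? The calculation puts -0.65 e on O3 at the transition state and 0.31 e on C7. The two carbons of the former double bond carry 0.15 e on C5 and -0.15 e on C8.

The answer: a barrier of 52.5 kcal/mol in electronic energy at B3LYP-D3/TZVP in the gas phase (above the separate reactants, each as the data set optimised it on its own); C7-C8 further along than O3-C5 at the transition state.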